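`C[CH:4]=[O:2].C/[CH:8]=[CH:7]/N`

Notes to self on the oxetane closure. The ring in which everything happens has four atoms: C4, O2, C8 and C7. C4 and O2 are the carbonyl carbon and oxygen of `C[CH:4]=[O:2]`. C7 and C8 are the two alkene carbons of `C/[CH:8]=[CH:7]/N`; C7 carries the amino group and C8 carries a methyl group. The product is `C[C@H:4]1[O:2][C@@H:8](C)[C@@H:7]1N`, a saturated ring of three carbons and one oxygen, with a methyl group on C4, a methyl group on C8 and the amino group on C7.

Bookkeeping from the drawings. C4-C7 forms. O2-C8 forms. C7-C8 drops to a single bond. C4-O2 drops to a single bond. Nothing leaves and no hydrogen moves, so the whole step is a reshuffle within these four atoms.

Questions to carry along the path. Does the ring close in one go, or is there a stop on the way? Where on the path does the transition state lie? How long are the two new bonds at each point I look at, and what bond order do they have there? How high is the barrier?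

Conventions, so that I do not mix things up when I reread this: the bond orders are of Wiberg's kind, in the IAO basis. For the energies, what follows is electronic energy at B3LYP-D3(BJ)/def2-SVP in the gas phase wherever nothing else is named, with each barrier counted from the complex of the two partners.

The overall form of the profile comes from the calculation: the path has a single stage.

Now walk it from the reactant end, watching the two contacts across the ring, carbon to carbon and oxygen to carbon. At the point I picked on the climb, 22% into the stretch of the path in which the bonds change, the electronic energy at B3LYP-D3(BJ)/def2-SVP in the gas phase stands at 45.0 kcal/mol above the complex of the two partners; C4-C7 is 2.09 Å long (bond order 0.16), O2-C8 is 2.28 Å long (0.06).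

Next thing to locate is the top. Along the computed path, the transition state comes at 47% of the stretch of the path in which the bonds change. On its character, judged by how far the bond changes have come, the transition state is central. For each new bond I also want the place where its change reaches the midpoint. For the carbon-carbon contact, C4-C7 is half changed at 46% of the stretch of the path in which the bonds change. For the oxygen-carbon contact, O2-C8 is half changed at 55% of that stretch.

After the top, the same two distances are the thing to watch, now at the product end of the stretch, where the four atoms have to come to the lengths of ring bonds. There, 97% into the stretch of the path in which the bonds change, the electronic energy at B3LYP-D3(BJ)/def2-SVP in the gas phase stands at 20.8 kcal/mol above the complex of the two partners; C4-C7 is 1.57 Å long (bond order 0.94), O2-C8 is 1.73 Å long (0.83).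

Last question, the height of the top itself. The path's own level gives a 62.6 kcal/mol barrier in electronic energy above the complex of the two partners at B3LYP-D3(BJ)/def2-SVP in the gas phase. A single-point check on the same geometries yields a 60.6 kcal/mol barrier in electronic energy above the complex of the two partners at ωB97M-V/def2-TZVP//B3LYP-D3(BJ)/def2-SVP in the gas phase.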